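`Cl/[CH:8]=[CH:6]/[CH2:2][SiH3:1]>>Cl[C@@H:8]([SiH3:1])[CH:6]=[CH2:2]`

`FC(F)(F)c1ccc(/[CH:8]=[CH:6]/[CH2:2][SiH3:1])cc1>>FC(F)(F)c1ccc([C@@H:8]([CH:6]=[CH2:2])[SiH3:1])cc1`

The pair shown is made of two reactions of a single class: from left to right as drawn, a 1,3-silyl shift of an allylsilane each time.

The single change between the two reactions is the group on C8: a chlorine atom in the chloro member, a benzene ring bearing a trifluoromethyl group in the 4-(trifluoromethyl)phenyl member. On the left-hand side of each reaction stands an allylsilane. Its silyl group, with silicon as Si1, is bonded to the methylene carbon C2; C2 is joined to C6, and a double bond links C6 to C8. On the right-hand side stands an isomer of that allylsilane, with Si1 bonded to C8. There C8 is a stereocentre carrying hydrogen, the silyl group, C6 and the varied group, and C6 is double-bonded to a terminal methylene carbon, C2. In both members, Si1-C8 forms and Si1-C2 breaks; C2-C6 rises to a double bond and C6-C8 drops to a single bond. On each side the varied group sits on C8, an atom whose bonds change. The chlorine atom is attached there directly. The benzene ring is attached there through one ring carbon, and its trifluoromethyl group stands further off, on the ring carbon opposite that attachment point.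

The four numbers rest on the structures optimised in the gas phase; reaction energies are ranked with their signs, the more negative being the lower, and not ranked at 1.0 kcal/mol or less apart; one definition serves both members: right-hand side less left-hand side, taken between the reactant and the product, each at its lowest located minimum; the level B3LYP-D3(BJ)/def2-SVP and electronic energy are common to the four reaction energies.

The reaction energies in the gas phase are 2.3 kcal/mol (the chloro member) and 6.5 kcal/mol (the 4-(trifluoromethyl)phenyl member); the two differ by 4.2 kcal/mol, with the chloro member the lower.

For the reaction energy in a conductor-like polarizable continuum model of acetonitrile the calculation returns 2.3 kcal/mol for the chloro member and 6.6 kcal/mol for the 4-(trifluoromethyl)phenyl member: a difference of 4.3 kcal/mol, and the chloro member lies lower.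

Run the 4-(trifluoromethyl)phenyl member's reaction forwards and the chloro member's backwards, on paper: the energy of that exchange is the 4-(trifluoromethyl)phenyl member's reaction energy less the chloro member's.

The step from the gas phase to the conductor-like model of acetonitrile changes the reaction energy of the chloro member by 0.0 kcal/mol and that of the 4-(trifluoromethyl)phenyl member by +0.1 kcal/mol: the difference goes from +4.2 kcal/mol to +4.3 kcal/mol, a change of 0.1 kcal/mol.

For 241 pairs from 183 reactions of the class, 0.2 kcal/mol is the median size of a difference's change, 0.1 kcal/mol that of a reaction energy's shift; in eight pairs out of ten the change is 0.5 kcal/mol or less; ranking is possible in the gas phase for 133 pairs: in the conductor-like model of acetonitrile the ranking comes out the same in 122, opposite in none, too close to call in 11; this pair is part of that count.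

If a further pair from the class is to be judged, the difference in the gas phase is kept as the estimate in the conductor-like model of acetonitrile, with 0.5 kcal/mol either way covering eight cases out of ten; in 122 of the 133 ranked pairs the lower member stays the same; single reaction energies are shifted no more than differences in this class: 0.1 kcal/mol against 0.2 kcal/mol in the median; agreement between the two settings is counted; the accuracy of the continuum model is a separate matter.

In this pair the difference changes by 0.1 kcal/mol, within the rule's 0.5 kcal/mol; in the gas phase as in the conductor-like model of acetonitrile, the lower reaction energy belongs to the chloro member.

How often such an estimate holds was counted on some computed cases of the class; for further cases it may hold less often.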